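Which bonds have to be made and broken in `C1CCC(/[CH:8]=[CH:7]/[O:3][CH2:4][CH:2]=[CH2:9])C1>>C1CCC([C@@H:8]([CH2:9][CH:2]=[CH2:4])[CH:7]=[O:3])C1`? C8-C9 forms and O3-C4 breaks. Where do you find those atoms in the reactant? Walk along the open chain and you meet C8, C7, O3, C4, C2 and C9, six atoms in a row with the oxygen third in line. C8 is joined to C7 by a double bond, C7 is joined to O3, O3 to C4, C4 to C2, and C2 ends the chain with its double bond to the methylene carbon C9. You can see that the two ends of the row are the two carbons that meet in the new bond, and the bond that breaks sits in the middle of the row. C8 also carries a hydrogen and the cyclopentyl group, a saturated ring of five carbons that no bond change touches.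

What becomes of the four bonds in between? C7-O3 rises to a double bond. C4-C2 rises to a double bond. C8-C7 drops to a single bond. C2-C9 drops to a single bond. Now read the product. C7 and O3 form an aldehyde group on C8, and C8 has become a stereocentre bearing a hydrogen, the aldehyde carbon C7, the cyclopentyl ring and C9. The three-carbon unit of C9, C2 and C4 hangs on C8 through C9, and its double bond lies between C2 and C4. In the calculation, the six reacting atoms form a ring at the saddle point, with a boat shape. What does reaching that ring cost?

Energies are electronic, at B3LYP-D3(BJ)/def2-SVP; the barrier is counted from the minimum at the reactant end of the path; each number in a solvent rests on single points at the gas-phase geometries and is set against the gas phase; 0.5 kcal/mol or less counts as about the same. For this step the calculation gives a barrier of 30.3 kcal/mol in the gas phase. Acetonitrile lowers the barrier by 1.5 kcal/mol in the conductor-like model and lowers it by 1.1 kcal/mol in SMD. Toluene lowers the barrier by 0.8 kcal/mol in the conductor-like model and lowers it by 0.6 kcal/mol in SMD. Of the two solvents in the conductor-like model, acetonitrile gives the lower barrier, by 0.7 kcal/mol. Charges are IAO charges. The labelled atoms are C8, C7, O3, C4, C2 and C9 of the chain as drawn, and at them C8-C9 forms, O3-C4 breaks, C7-O3 and C4-C2 rise to double bonds, and C8-C7 and C2-C9 drop to single bonds. At the transition state the labelled atoms bear 0.19 e more charge, signs aside, than at the reactant end of the path. Of every 100 steps computed alike whose labelled atoms bear over 0.10 e more charge, signs aside, at the transition state, acetonitrile in the conductor-like model lowers the barrier in 71, leaves it about the same in 20 and raises it in 9: this step is one of the 71 with the lower barrier; in SMD acetonitrile lowers this step's barrier.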